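The question is how high the barrier of the step `Cc1ccc(/[CH:8]=[CH:2]/[CH2:4][B:1](C)C)cc1>>Cc1ccc([C@H:8]([B:1](C)C)[CH:2]=[CH2:4])cc1` stands, and what each level of theory does to that number on the same optimised structures.

B1-C8 forms and B1-C4 breaks. C2-C8 drops to a single bond and C4-C2 rises to a double bond. Read from the drawing, the boron atom B1, with its two methyl groups, leaves the methylene carbon C4 and ends up on C8, the carbon that carries the methyl-substituted benzene ring. C2 stays bonded to both of its carbon neighbours, and C4 is a methylene carbon on both sides. The benzene ring and its methyl group are the same in the reactant and the product. In the product, C8 bears hydrogen, boron, the ring and C2, and it is drawn as a stereocentre.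

The step drawn here, read from left to right, is a 1,3-borotropic shift of an allylboron compound.

The saddle point of this step and the minima on both sides were optimised at B3LYP-D3(BJ)/def2-SVP in the gas phase, and every other level named below is a single point on those structures. Three questions are open. What does going to each other level do to the barrier of this saddle point? What barrier stands at each level? What does the reaction energy come to at each?

What follows is electronic energy at B3LYP-D3(BJ)/def2-SVP in the gas phase wherever nothing else is named, with each barrier counted from the reactant at its lowest located minimum.

The shifts come in turn. Set against B3LYP-D3(BJ)/def2-SVP, B3LYP/6-31G(d)//B3LYP-D3(BJ)/def2-SVP raises the barrier, counted from the reactant at its lowest located minimum, by 2.5 kcal/mol, both in electronic energy in the gas phase. Next in line, set against B3LYP-D3(BJ)/def2-SVP, B3LYP-D3(BJ)/def2-TZVP//B3LYP-D3(BJ)/def2-SVP raises the barrier, counted from the reactant at its lowest located minimum, by 1.5 kcal/mol, both in electronic energy in the gas phase. For the remaining level, set against B3LYP-D3(BJ)/def2-SVP, ωB97X-D/6-311+G(d,p)//B3LYP-D3(BJ)/def2-SVP lowers the barrier, counted from the reactant at its lowest located minimum, by 1.8 kcal/mol, both in electronic energy in the gas phase.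

Now the barriers themselves, in the same order. The calculation gives this step a barrier of 16.4 kcal/mol in electronic energy above the reactant at its lowest located minimum at B3LYP-D3(BJ)/def2-SVP in the gas phase. The first single point brings a barrier of 18.9 kcal/mol in electronic energy above the reactant at its lowest located minimum at B3LYP/6-31G(d)//B3LYP-D3(BJ)/def2-SVP in the gas phase. The second has a barrier of 17.8 kcal/mol in electronic energy above the reactant at its lowest located minimum at B3LYP-D3(BJ)/def2-TZVP//B3LYP-D3(BJ)/def2-SVP in the gas phase. The third yields a barrier of 14.5 kcal/mol in electronic energy above the reactant at its lowest located minimum at ωB97X-D/6-311+G(d,p)//B3LYP-D3(BJ)/def2-SVP in the gas phase.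

Now the reaction energies, again in that order. The computed step has a reaction energy in electronic energy between the separate, relaxed molecules of the two sides at B3LYP-D3(BJ)/def2-SVP in the gas phase that comes to 6.0 kcal/mol. The first single point brings a reaction energy in electronic energy between the separate, relaxed molecules of the two sides at B3LYP/6-31G(d)//B3LYP-D3(BJ)/def2-SVP in the gas phase that comes to 8.5 kcal/mol. The second has a reaction energy in electronic energy between the separate, relaxed molecules of the two sides at B3LYP-D3(BJ)/def2-TZVP//B3LYP-D3(BJ)/def2-SVP in the gas phase that comes to 5.7 kcal/mol. The third yields a reaction energy in electronic energy between the separate, relaxed molecules of the two sides at ωB97X-D/6-311+G(d,p)//B3LYP-D3(BJ)/def2-SVP in the gas phase that comes to 4.2 kcal/mol.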